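`CC(=O)/[CH:4]=[N+:5](/C)[O-:6].C[Se][CH:2]=[CH2:8]`

Two bonds have to be made here: C4-C2 forms and O6-C8 forms. None is marked as breaking. The partners are `CC(=O)/[CH:4]=[N+:5](/C)[O-:6]`, which carries an acetyl group on C4 and a methyl group on N5, and `C[Se][CH:2]=[CH2:8]`, whose C2 bears the methylselanyl group while C8 is the plain methylene end. C4-N5 is drawn double at the start and drops to a single bond. C2-C8 is drawn double as well and drops to a single bond. The outcome is `C[Se][C@@H:2]1[C@@H:4](C(C)=O)[N:5](C)[O:6][CH2:8]1`, a saturated heterocycle in which the selenium substituent and the acetyl group stand on neighbouring carbons.

At the saddle point the reacting atoms form a ring of five, and the approach is endo, with the acetyl carbonyl group s-trans to the reacting C4-N5 double bond.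

What does a synthetic chemist want from such a result? How high is the barrier, and how far does the answer depend on the level that is named beside it? A word on bookkeeping comes before any energy: barriers are counted from the separated molecules; unless something else is named they are given in electronic energy, in the gas phase, at B3LYP-D3(BJ)/def2-SVP. The saddle point and the minima on both sides were optimised at that level, and every other level is a single point on those geometries.

On its own geometries the optimising level gives a 9.6 kcal/mol barrier in electronic energy above the separated molecules at B3LYP-D3(BJ)/def2-SVP in the gas phase. The ring closure comes with a -26.8 kcal/mol reaction energy in electronic energy between the separate, relaxed molecules of the two sides at B3LYP-D3(BJ)/def2-SVP in the gas phase.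

Next in line is the level with the same basis set. Here the calculation finds an 8.4 kcal/mol barrier in electronic energy above the separated molecules at PBE0-D3(BJ)/def2-SVP//B3LYP-D3(BJ)/def2-SVP in the gas phase. As for the shift, going from B3LYP-D3(BJ)/def2-SVP to PBE0-D3(BJ)/def2-SVP//B3LYP-D3(BJ)/def2-SVP, in electronic energy in the gas phase, lowers the barrier, counted from the separated molecules, by 1.2 kcal/mol. For the reaction as a whole this level has a -33.8 kcal/mol reaction energy in electronic energy between the separate, relaxed molecules of the two sides at PBE0-D3(BJ)/def2-SVP//B3LYP-D3(BJ)/def2-SVP in the gas phase.

Then comes the third level. Its answer is a 16.8 kcal/mol barrier in electronic energy above the separated molecules at ωB97X-D/def2-TZVP//B3LYP-D3(BJ)/def2-SVP in the gas phase, and beside it stands a -27.7 kcal/mol reaction energy in electronic energy between the separate, relaxed molecules of the two sides at ωB97X-D/def2-TZVP//B3LYP-D3(BJ)/def2-SVP in the gas phase. Against the starting level, going from B3LYP-D3(BJ)/def2-SVP to ωB97X-D/def2-TZVP//B3LYP-D3(BJ)/def2-SVP, in electronic energy in the gas phase, raises the barrier, counted from the separated molecules, by 7.3 kcal/mol.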